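Start with what the forecaster could see, and what it could not. It had the structures, the bonds that change, the level, the medium and the question; it had no number from the calculation. Put yourself in its seat and look at the same reaction: `C[Si](C)(C)[C:8]([CH2:7][SiH:3](C)C)=[O:9]>>C[Si](C)(C)[C:8](=[CH2:7])[O:9][SiH:3](C)C`. The step drawn here, read from left to right, is a 1,3-shift of a silyl group from carbon to oxygen.

What can you read off the drawing? Si3 carries two methyl groups and a hydrogen, and it is bonded to C7, a methylene carbon. C7 is joined to C8, the carbonyl carbon, which also bears a trimethylsilyl group and is double-bonded to O9. On the right of the arrow, Si3 is bonded to O9 and C7 is a terminal methylene. So Si3-O9 forms and Si3-C7 breaks, while C8-O9 drops to a single bond and C7-C8 rises to a double bond.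

What would you make of that with no numbers? The forecaster reasoned that silicon would pass from carbon to oxygen in one move, bridging C7 and O9 on the way. It thought that the exchange of a silicon-carbon bond for a much stronger silicon-oxygen bond would drive the step. The forecaster expected the narrow bridge and the bending of the carbonyl to cost energy. It reasoned that the tolerance of silicon for hypervalency would ease that cost. It expected the hydrogen on Si3 to leave the migrating group light and slightly more electrophilic. The forecaster argued that the trimethylsilyl group on C8 would polarise the carbonyl toward oxygen and help the incoming silicon. From that balance the forecaster inferred one figure for the barrier.

And how did it picture the top of the climb? The forecaster pictured silicon roughly equidistant in bond-order terms from C7 and O9. It expected Si3-C7 to be clearly stretched at that point, and it expected Si3-O9 to be still long. It guessed one length for each of these two bonds. The forecaster concluded that a new bond partly made and an old bond already weakened would place the transition state near the middle of the path.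

Now open the calculation. Energies are given in electronic energy with zero-point energy at ωB97M-V/def2-TZVP//B3LYP-D3(BJ)/def2-SVP in the gas phase, unless something else is named, and a barrier is counted from the minimum at the reactant end of the path. How high is the climb? The calculation gives a 28.1 kcal/mol barrier in electronic energy with zero-point energy above the minimum at the reactant end of the path at ωB97M-V/def2-TZVP//B3LYP-D3(BJ)/def2-SVP in the gas phase. The blind forecast of 28.0 kcal/mol for the barrier in electronic energy with zero-point energy above the minimum at the reactant end of the path at ωB97M-V/def2-TZVP//B3LYP-D3(BJ)/def2-SVP in the gas phase lies 0.1 kcal/mol under the calculated value and counts as a hit. And the step as a whole? Here the computed path has a -13.7 kcal/mol reaction energy in electronic energy with zero-point energy between the minima at the two ends of the path at ωB97M-V/def2-TZVP//B3LYP-D3(BJ)/def2-SVP in the gas phase.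

Turn next to the breaking bond. You begin from an Si3-C7 distance of 1.91 Å at the reactant end of the path. The saddle point shows an Si3-C7 distance of 2.27 Å at the transition state. The forecast of 2.25 Å for Si3-C7 is 0.02 Å shorter than the calculated value and counts as a hit.

And the forming bond? The path ends with an Si3-O9 distance of 1.69 Å at the product end of the path. The optimised saddle point has an Si3-O9 distance of 1.98 Å at the transition state. The forecast of 2.00 Å for Si3-O9 is 0.02 Å longer than the calculated value and counts as a hit.

What moves as the structure crosses the saddle point? This structure has a single imaginary frequency of 448i cm-1. Of the stretching of the two forming and breaking bonds in the imaginary mode, Si3-C7 makes up 68%.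

Charges and bond orders come next. Charges are IAO charges and bond orders are Wiberg bond orders in the IAO basis, at B3LYP-D3(BJ)/def2-SVP. On silicon you start from a charge of 0.97 e on Si3 at the reactant end of the path and arrive at a charge of 1.04 e on Si3 at the transition state. For the methylene carbon the comparison runs from a charge of -0.56 e on C7 at the reactant end of the path to a charge of -0.52 e on C7 at the transition state. For oxygen it runs from a charge of -0.42 e on O9 at the reactant end of the path to a charge of -0.50 e on O9 at the transition state.

How far have the bonds come? The saddle point carries Si3-O9 with a bond order of 0.42 and Si3-C7 with a bond order of 0.39. In the backbone it carries C7-C8 with a bond order of 1.40 and C8-O9 with a bond order of 1.38. Si3-O9 has covered 54% of the way to its product bond order, and Si3-C7 has covered 53% of the way to its product bond order. Si3-O9 and Si3-C7 are about equally far along at the transition state. On average the two forming and breaking bonds stand at 54% of their change in bond order at the transition state. Along the path the bonds change in one stage. Where, then, does the saddle point stand on the path? The blind forecast that the transition state would be central holds: this is a central transition state.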